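The forecaster saw no number of the calculation. It saw the structures, the bonds that change, the level and the medium. I begin with the structures too: `Br[c:2]1o[cH:9][cH:8][cH:6]1.O=C1C=CC(=O)[CH:7]=[C:4]1Br>>O=C1C=CC(=O)[C@@H:7]2[C@H:9]3O[C@:2](Br)([CH:6]=[CH:8]3)[C@:4]12Br`.

As drawn, from left to right, this step is a Diels-Alder reaction.

Partner A is `Br[c:2]1[cH:6][cH:8][cH:9]o1`, which bears C2, C6, C8 and C9, and partner B is `O=C1C=CC(=O)[C:4](Br)=[CH:7]1`, which bears C4 and C7.

I read the atoms now. C2 carries a bromine and stands next to the ring oxygen. C9 is the other carbon next to that oxygen, and it carries a hydrogen. C4 carries a bromine and C7 a hydrogen. Partner B also holds two carbonyl groups in its ring. Two bonds form: C2-C4 and C9-C7. C4-C7 drops to a single bond. C6-C8 rises to a double bond. C2-C6 drops to a single bond, and so does C8-C9. That is all I can read off the drawing, and I commit to it.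

Now the forecaster's reasoning. It reasoned that the bromine on C2 would lower the nucleophilicity of that carbon. The forecaster judged C9 to be the more nucleophilic end of the diene. It judged C7 to be the more electrophilic carbon of partner B. The forecaster expected C9-C7 to be the short bond at the transition state. It expected C2-C4 to stay long, with a bromine on each of its carbons. The forecaster thought the two carbonyl groups would pull the barrier down. It thought the ring of partner A would resist giving up its stabilisation. The contact of the two bromines should push the barrier up as well. The forecaster concluded that one short bond and one long bond would make the transition state central.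

I turn to the calculation. The saddle point has a single imaginary frequency of 394i cm-1.

I take the bond between the two bromine-bearing carbons. The optimised structure has C2-C4 at 2.39 Å at the transition state. The forecast of 2.55 Å for C2-C4 is 0.16 Å longer than the calculated value.

On to the other new bond. Here I find C9-C7 at 1.84 Å. The forecast of 2.12 Å for C9-C7 is 0.28 Å longer than the calculated value.

Next comes a question of degree. By bond order is meant the Wiberg bond order in the IAO basis, by charge the IAO charge, at B3LYP-D3(BJ)/def2-SVP. How far has each new bond come? The saddle point shows a bond order of 0.29 for C2-C4 at the transition state and a bond order of 0.61 for C9-C7. C2-C4 has covered 31% of the way to its product bond order, and C9-C7 has covered 65% of the way to its product bond order. On average the two forming bonds stand at 48% of their change in bond order. The blind forecast that the transition state would be central holds: the transition state is central.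

What about the sequence? Along the path C2-C4 lags behind C9-C7. The path runs in one stage.

Charge moves as well. Partner A has given up 0.25 e of charge at the transition state, and partner B has taken up 0.25 e of charge at the transition state.

Now the energies. Unless the sentence names something else, read every energy as electronic energy at ωB97M-V/def2-TZVP on geometries from B3LYP-D3(BJ)/def2-SVP in the gas phase and every barrier as measured from the separated molecules.

I take the frontier orbitals next. The gap from the HOMO of partner A to the LUMO of partner B at B3LYP-D3(BJ)/def2-SVP, 2.4 eV, is smaller than the gap from the HOMO of partner B to the LUMO of partner A at B3LYP-D3(BJ)/def2-SVP, 7.6 eV.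

Then the two ends of the path. Between them I find a -11.3 kcal/mol reaction energy between the separate, relaxed molecules of the two sides, in electronic energy at ωB97M-V/def2-TZVP//B3LYP-D3(BJ)/def2-SVP in the gas phase.

How high is the climb? With the saddle point and the minima on both sides kept as optimised at B3LYP-D3(BJ)/def2-SVP, the barrier in electronic energy above the separated molecules in the gas phase comes to 13.5 kcal/mol at B3LYP-D3(BJ)/def2-SVP, 27.1 kcal/mol at B3LYP/6-31G(d), 17.5 kcal/mol at B3LYP-D3(BJ)/def2-TZVP, 13.0 kcal/mol at PBE0-D3(BJ)/def2-TZVP and 17.3 kcal/mol at ωB97M-V/def2-TZVP. The blind forecast of 19.0 kcal/mol for the barrier in electronic energy above the separated molecules at ωB97M-V/def2-TZVP//B3LYP-D3(BJ)/def2-SVP in the gas phase lies 1.7 kcal/mol over the calculated value and counts as a hit.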